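`Br[C:9]#[N+:5][O-:6].C=CCOC(=O)[CH:2]=[CH2:8]`

Notes to self on what "the barrier" means for this cycloaddition. The bonds to track: C9-C8 forms and O6-C2 forms, and these are the two new bonds. In the drawn structures C9-N5 drops from a triple to a double bond, and C8-C2 drops to a single bond. The whole step is `Br[C:9]#[N+:5][O-:6].C=CCOC(=O)[CH:2]=[CH2:8]>>C=CCOC(=O)[C@@H:2]1[O:6][N:5]=[C:9](Br)[CH2:8]1`. One reactant is `Br[C:9]#[N+:5][O-:6]`, with a bromine on C9 and the formal charges on N5 and O6. The other is `C=CCOC(=O)[CH:2]=[CH2:8]`, where C2 carries the ester group and C8 is the methylene end. The allyl alkene at the other end of the ester takes no part. At the saddle point the reacting atoms C9, N5, O6, C2 and C8 make a ring of five atoms, with the ester carbonyl group s-cis to the reacting C8-C2 double bond.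

Open questions before any number goes down. How high is the saddle point above the two reactants? How does that height move when the kind of energy changes? What do other levels give on the same geometries?

Convention, stated once: what follows is electronic energy at ωB97M-V/def2-TZVP on geometries from B3LYP-D3(BJ)/def2-SVP in the gas phase wherever nothing else is named, with each barrier counted from the separated molecules. The starting value for the saddle point is a 7.1 kcal/mol barrier in electronic energy above the separated molecules at ωB97M-V/def2-TZVP//B3LYP-D3(BJ)/def2-SVP in the gas phase.

Now the kinds of energy, one at a time. With the vibrational ground state included I have a 7.9 kcal/mol barrier in electronic energy with zero-point energy above the separated molecules at ωB97M-V/def2-TZVP//B3LYP-D3(BJ)/def2-SVP in the gas phase. As a shift, going from electronic energy to electronic energy with zero-point energy at B3LYP-D3(BJ)/def2-SVP in the gas phase moves the barrier, counted from the separated molecules, by 0.8 kcal/mol, which counts as about the same. The thermal step leads to a 7.1 kcal/mol barrier in enthalpy above the separated molecules at ωB97M-V/def2-TZVP//B3LYP-D3(BJ)/def2-SVP in the gas phase. Then comes a 20.1 kcal/mol barrier in free energy (harmonic, 1 atm) above the separated molecules at ωB97M-V/def2-TZVP//B3LYP-D3(BJ)/def2-SVP in the gas phase, and as a shift, going from electronic energy to free energy (harmonic, 1 atm) at B3LYP-D3(BJ)/def2-SVP in the gas phase raises the barrier, counted from the separated molecules, by 13.0 kcal/mol. Treating the low modes differently leaves a 20.2 kcal/mol barrier in free energy (low modes after Grimme, 1 atm) above the separated molecules at ωB97M-V/def2-TZVP//B3LYP-D3(BJ)/def2-SVP in the gas phase.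

Reminder on the standard state: a free energy meant for a dissolved species refers each solute to a concentration of one mole per litre, whereas the gas convention refers each species to a pressure of one atmosphere. With that reference the calculation has an 18.2 kcal/mol barrier in free energy (harmonic, 1 M) above the separated molecules at ωB97M-V/def2-TZVP//B3LYP-D3(BJ)/def2-SVP in the gas phase. Combined with the other treatment of the low modes it is an 18.3 kcal/mol barrier in free energy (low modes after Grimme, 1 M) above the separated molecules at ωB97M-V/def2-TZVP//B3LYP-D3(BJ)/def2-SVP in the gas phase.

Next the levels of theory, geometries untouched. Side by side, with the saddle point and the minima on both sides kept as optimised at B3LYP-D3(BJ)/def2-SVP, the barrier in electronic energy above the separated molecules in the gas phase comes to 1.9 kcal/mol at B3LYP-D3(BJ)/def2-SVP, 5.9 kcal/mol at M06-2X/6-31G(d), 2.7 kcal/mol at PBE0-D3(BJ)/def2-SVP, 6.7 kcal/mol at ωB97X-D/def2-SVP and 7.1 kcal/mol at ωB97M-V/def2-TZVP. Then the shifts, one at a time. For one hybrid, set against B3LYP-D3(BJ)/def2-SVP, PBE0-D3(BJ)/def2-SVP//B3LYP-D3(BJ)/def2-SVP moves the barrier, counted from the separated molecules, by 0.8 kcal/mol, which counts as about the same, both in electronic energy in the gas phase. For another functional, set against B3LYP-D3(BJ)/def2-SVP, M06-2X/6-31G(d)//B3LYP-D3(BJ)/def2-SVP raises the barrier, counted from the separated molecules, by 4.0 kcal/mol, both in electronic energy in the gas phase. And for the remaining one, set against B3LYP-D3(BJ)/def2-SVP, ωB97X-D/def2-SVP//B3LYP-D3(BJ)/def2-SVP raises the barrier, counted from the separated molecules, by 4.8 kcal/mol, both in electronic energy in the gas phase.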